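`C1CC1[N+:9](=[CH2:1])[O-:7].N#CC[C:3]#[CH:5]>>N#CC[C:3]1=[CH:5][O:7][N:9](C2CC2)[CH2:1]1`

`c1ccc([N+:9](=[CH2:1])[O-:7])cc1.N#CC[C:3]#[CH:5]>>N#CC[C:3]1=[CH:5][O:7][N:9](c2ccccc2)[CH2:1]1`

The two reactions shown share their class: either one, taken from left to right as drawn, is a 1,3-dipolar cycloaddition of a nitrone to an alkyne.

Both reactions share one alkyne and one set of labelled atoms. In the cyclopropyl member and the phenyl member alike, the left-hand side holds that alkyne, whose triple-bonded carbons are C3, carrying the cyanomethyl group, and C5, carrying a hydrogen. Beside it stands a nitrone: its methylene carbon C1 is double-bonded to N9, which bears a formal positive charge and is joined to O7, which bears a formal negative charge. The right-hand side of each reaction holds a single molecule with no formal charges, built around a five-membered ring of C1, C3, C5, O7 and N9. That ring contains two bonds absent from the left-hand side: C1-C3 forms between the methylene carbon and the alkyne carbon bearing the cyanomethyl group, and O7-C5 forms between the oxygen and the terminal alkyne carbon. No drawn bond is lost outright. C1-N9 drops to a single bond, and C3-C5, triple on the left-hand side, is a double bond on the right-hand side. The one group that is changed stands on N9: a cyclopropyl ring in the cyclopropyl member, a phenyl ring in the phenyl member. N9 is itself an atom whose bonds change, and the group is attached directly to it on both sides of each reaction.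

Reactants and products keep the structures optimised at B3LYP-D3(BJ)/def2-SVP, at whichever level their energy is computed; both reaction energies are defined alike: the difference between the separate, relaxed molecules of the two sides, with the left-hand side subtracted; two reaction energies within 1.0 kcal/mol of each other are too close to call; otherwise the more negative one is named as the lower; gas phase and electronic energy are common to the four reaction energies.

The cyclopropyl member has a reaction energy of -52.5 kcal/mol at B3LYP-D3(BJ)/def2-SVP, the phenyl member one of -56.8 kcal/mol: the phenyl member is lower in reaction energy by 4.3 kcal/mol.

For the reaction energy at ωB97M-V/def2-TZVP the calculation returns -53.2 kcal/mol for the cyclopropyl member and -55.2 kcal/mol for the phenyl member; the two differ by 2.0 kcal/mol, with the phenyl member the lower.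

Subtracting the cyclopropyl member's reaction energy from the phenyl member's gives the energy of a formal exchange: the phenyl member's reaction forwards, the cyclopropyl member's backwards.

From B3LYP-D3(BJ)/def2-SVP to ωB97M-V/def2-TZVP, -0.7 kcal/mol is the shift of the cyclopropyl member's reaction energy and +1.6 kcal/mol that of the phenyl member's; with its sign, the difference is -4.3 kcal/mol before and -2.0 kcal/mol after the change, 2.3 kcal/mol apart.

From 297 reactions of this class 293 pairs were formed and counted: the median shift of a reaction energy is 0.9 kcal/mol in size, the median change of a difference 0.7 kcal/mol; eight in ten differences change by 1.9 kcal/mol or less; for the 188 pairs that can be ranked at B3LYP-D3(BJ)/def2-SVP, the ranking at ωB97M-V/def2-TZVP is the same in 174, reversed in none and too close to call in 14; this pair was itself counted.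

For a pair of the class that was not counted, the difference at ωB97M-V/def2-TZVP can be put equal to the one at B3LYP-D3(BJ)/def2-SVP, a rule that is off by 1.9 kcal/mol or less eight times out of ten; in 174 of the 188 ranked pairs the lower member stays the same; single reaction energies are shifted more, but less than twice as much: 0.9 kcal/mol against 0.7 kcal/mol in the median; the accuracy of either level is not what these counts test.

This pair's own difference changes by 2.3 kcal/mol between the two settings, outside the rule's 1.9 kcal/mol; and the phenyl member keeps the lower reaction energy from B3LYP-D3(BJ)/def2-SVP to ωB97M-V/def2-TZVP.

How often such an estimate holds was counted on some computed cases of the class; for further cases it may hold less often.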